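Look at the two molecules before anything else. The diene `CC(=O)O/[CH:2]=[CH:3]\[CH:6]=[CH2:9]` carries an acetoxy group on C2, one end of its four-carbon chain, while the other end, C9, is a plain methylene. The alkene `N#C/[CH:4]=[CH:1]/Cl` has a chlorine on C1 and a cyano group on C4. What has to happen for these two to give `CC(=O)O[C@H:2]1[CH:3]=[CH:6][CH2:9][C@H:1](Cl)[C@H:4]1C#N`? Read it off the drawings. C9-C1 forms and C2-C4 forms, so a cyclohexene closes. Inside the diene, C9-C6 drops to a single bond, C3-C2 drops to a single bond, and C6-C3 rises to a double bond. In the alkene, C1-C4 drops to a single bond. In the product the carbon with the acetoxy group is joined to the carbon with the cyano group, and the carbon with the chlorine is joined to the former methylene end.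

What does the saddle point look like? The reacting atoms form a ring of six atoms there, and the approach is exo.

Now the questions for you. How high is the barrier, and how far does that number depend on the level named beside it? You need a convention before any energy: the level is B3LYP-D3(BJ)/def2-SVP in the gas phase and the energies are given in electronic energy, unless something else is named; a barrier is counted from the separated molecules. The saddle point and the minima were optimised there, and every other level is a single point on those structures.

Start with the dispersion term, which can be switched off: at B3LYP-D3(BJ)/def2-SVP, in electronic energy, the D3(BJ) dispersion term lowers the barrier, counted from the separated molecules, by 11.5 kcal/mol.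

What does each of the other levels do? Take them by name, one after another. To begin, set against B3LYP-D3(BJ)/def2-SVP, M06-2X/6-31G(d)//B3LYP-D3(BJ)/def2-SVP raises the barrier, counted from the separated molecules, by 2.7 kcal/mol, both in electronic energy in the gas phase. With the other basis set, set against B3LYP-D3(BJ)/def2-SVP, M06-2X/def2-TZVP//B3LYP-D3(BJ)/def2-SVP raises the barrier, counted from the separated molecules, by 6.9 kcal/mol, both in electronic energy in the gas phase. Next in line, set against B3LYP-D3(BJ)/def2-SVP, PBE0-D3(BJ)/def2-TZVP//B3LYP-D3(BJ)/def2-SVP raises the barrier, counted from the separated molecules, by 2.1 kcal/mol, both in electronic energy in the gas phase. And for the remaining one, set against B3LYP-D3(BJ)/def2-SVP, ωB97X-D/def2-TZVP//B3LYP-D3(BJ)/def2-SVP raises the barrier, counted from the separated molecules, by 8.9 kcal/mol, both in electronic energy in the gas phase.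

So what do you write down when someone asks you for the barrier of this step? You write a number with its level beside it: with the saddle point and the minima on both sides kept as optimised at B3LYP-D3(BJ)/def2-SVP, the barrier in electronic energy above the separated molecules in the gas phase comes to 14.6 kcal/mol at B3LYP-D3(BJ)/def2-SVP, 26.0 kcal/mol at B3LYP/def2-SVP, 17.3 kcal/mol at M06-2X/6-31G(d), 21.4 kcal/mol at M06-2X/def2-TZVP, 16.6 kcal/mol at PBE0-D3(BJ)/def2-TZVP and 23.5 kcal/mol at ωB97X-D/def2-TZVP.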